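What do the drawings settle before any energy enters? The step as drawn is `C[C:8]1=[C:9](c2cccc(F)c2)[N:4](C)[C:3](=[O:1])[C:7]1=O>>C[C:8](/[C:9](c1cccc(F)c1)=[N:4]/C)=[C:7]=O.[C-:3]#[O+:1]`. The ring of the reactant has five atoms: C3, C7, C8, C9 and N4. A methyl group stands on N4, a second methyl group stands on C8, and a fluorophenyl group stands on C9. C3 carries O1, and C7 carries the other carbonyl oxygen. C3 sits between N4 and C7, and the two bonds that break are its own: N4-C3 and C3-C7. C3 leaves with O1 as carbon monoxide, and C3-O1 rises to a triple bond. In the open chain that remains, N4-C9 rises to a double bond, C8-C9 drops to a single bond, and C7-C8 rises to a double bond.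

The step drawn here, read from left to right, is a loss of carbon monoxide from a pyrrole-2,3-dione to an imidoylketene.

What has to be known next? How high is the saddle point, and how much does that number depend on the level? The saddle point and the minima on both sides were optimised at B3LYP-D3(BJ)/def2-SVP in gas phase, and each other level is a single point on those geometries. Energies are given in electronic energy at B3LYP-D3(BJ)/def2-SVP in the gas phase, unless something else is named, and a barrier is counted from the reactant at its lowest located minimum.

The calculation finds a 50.4 kcal/mol barrier in electronic energy above the reactant at its lowest located minimum at B3LYP-D3(BJ)/def2-SVP in the gas phase. With the other basis set on the same geometries, the computed value is a 47.6 kcal/mol barrier in electronic energy above the reactant at its lowest located minimum at B3LYP-D3(BJ)/6-31G(d)//B3LYP-D3(BJ)/def2-SVP in the gas phase. The next single point yields a 58.3 kcal/mol barrier in electronic energy above the reactant at its lowest located minimum at PBE0-D3(BJ)/def2-SVP//B3LYP-D3(BJ)/def2-SVP in the gas phase. The last of the three yields a 53.5 kcal/mol barrier in electronic energy above the reactant at its lowest located minimum at PBE0-D3(BJ)/def2-TZVP//B3LYP-D3(BJ)/def2-SVP in the gas phase.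

And what lies between the two ends of the step? The computed starting value is a 42.6 kcal/mol reaction energy in electronic energy between the separate, relaxed molecules of the two sides at B3LYP-D3(BJ)/def2-SVP in the gas phase. Next comes a 40.3 kcal/mol reaction energy in electronic energy between the separate, relaxed molecules of the two sides at B3LYP-D3(BJ)/6-31G(d)//B3LYP-D3(BJ)/def2-SVP in the gas phase. The third level yields a 51.6 kcal/mol reaction energy in electronic energy between the separate, relaxed molecules of the two sides at PBE0-D3(BJ)/def2-SVP//B3LYP-D3(BJ)/def2-SVP in the gas phase. The fourth yields a 43.2 kcal/mol reaction energy in electronic energy between the separate, relaxed molecules of the two sides at PBE0-D3(BJ)/def2-TZVP//B3LYP-D3(BJ)/def2-SVP in the gas phase.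

How large is each shift of the barrier, and in which direction, taking the levels in the same order? Set against B3LYP-D3(BJ)/def2-SVP, B3LYP-D3(BJ)/6-31G(d)//B3LYP-D3(BJ)/def2-SVP lowers the barrier, counted from the reactant at its lowest located minimum, by 2.8 kcal/mol, both in electronic energy in the gas phase. For the second single point, set against B3LYP-D3(BJ)/def2-SVP, PBE0-D3(BJ)/def2-SVP//B3LYP-D3(BJ)/def2-SVP raises the barrier, counted from the reactant at its lowest located minimum, by 7.9 kcal/mol, both in electronic energy in the gas phase. For the third, set against B3LYP-D3(BJ)/def2-SVP, PBE0-D3(BJ)/def2-TZVP//B3LYP-D3(BJ)/def2-SVP raises the barrier, counted from the reactant at its lowest located minimum, by 3.1 kcal/mol, both in electronic energy in the gas phase. Outside that comparison, ωB97M-V/def2-TZVP, which benchmarks usually find more accurate, gives this step a barrier of 47.6 kcal/mol and a reaction energy of +32.0 kcal/mol on the same geometries.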